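`C1C[N+:5]([O-:3])=[CH:8]C1.C/[CH:2]=[CH:9]/C(F)(F)F`

A methyl group sits on C2 and a trifluoromethyl group on C9, the two carbons of the alkene double bond, drawn trans, while C8 of the nitrone carries one hydrogen and a ring methylene group, and its neighbour N5 carries O3: `C1C[N+:5]([O-:3])=[CH:8]C1.C/[CH:2]=[CH:9]/C(F)(F)F>>C[C@@H:2]1[C@H:8]2CCC[N:5]2[O:3][C@H:9]1C(F)(F)F`. As drawn, from left to right, this step is a 1,3-dipolar cycloaddition of a nitrone to an alkene. The nitrone is a ring of five atoms, made up of N5, C8 and three methylene carbons, and N5 bears the formal positive charge and O3 the formal negative one. Two bonds form: C8-C2 joins the nitrone carbon to the methyl-bearing alkene carbon, and O3-C9 joins the oxygen to the carbon with the trifluoromethyl group. C8-N5 drops to a single bond, and C2-C9 drops to a single bond. The product is a neutral bicycle with no formal charges, whose new ring has five atoms and shares C8-N5 with the old ring. C2, C8 and C9 are drawn as stereocentres. At the saddle point the reacting atoms form a ring of five atoms, and the shape is exo, with methyl as the reference group. Nothing was optimised in a solvent model: the gas-phase geometries are kept, and the energy in such a model is computed on them as they are; barriers are told in electronic energy, at B3LYP-D3(BJ)/def2-SVP; as its zero a barrier has the separated molecules. This step's barrier stands at 6.5 kcal/mol in the gas phase and at 8.4 kcal/mol in a conductor-like polarizable continuum model of toluene, and the shift is +1.9 kcal/mol. Among the steps counted for the class, 489 in all, this change of medium moves the barrier by +1.6 kcal/mol in the median; +0.9 kcal/mol to +2.4 kcal/mol covers eight of ten steps; this step belongs to those counted and lies within that span. Should a further step of the class come up, add 1.6 kcal/mol to the value in the gas phase, and the result estimates that step's barrier in the conductor-like model of toluene; that estimate has a margin of 0.8 kcal/mol (so far does the span reach from its median); the margin tells how well the one medium's barrier can stand in for the other's, nothing on the continuum model's accuracy. Carried out on this step, the rule gives 6.5 kcal/mol plus 1.6 kcal/mol, that is 8.1 kcal/mol; the calculation in the conductor-like model of toluene gives 8.4 kcal/mol, and that leaves 0.3 kcal/mol, inside the margin; without the 1.6 kcal/mol of the rule the gap is 1.9 kcal/mol.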